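Start with the groups on and next to the reacting atoms, read straight off the drawing: `C=[C:8]1[O:3][C:6](=O)[C@:5]1(C)c1ccccn1>>C=[C:8]=[O:3].C[C:5](c1ccccn1)=[C:6]=O`. The step drawn here, read from left to right, is a [2+2] cycloreversion of a 4-alkylidene beta-lactone to two ketenes.

The reactant is a four-membered ring of C5, C6, O3 and C8. C5 is the quaternary ring carbon: it carries a methyl group and a pyridine ring, attached through the pyridine carbon next to the pyridine nitrogen, and it is a stereocentre as drawn. C6 is a carbonyl carbon, bonded to C5 and O3 in the ring, with its carbonyl oxygen outside the ring. O3 is the ring oxygen, bonded to C6 on one side and to C8 on the other. C8 carries the methylene group through a carbon-carbon double bond outside the ring, and that double bond is drawn on both sides of the arrow.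

Each of the four ring atoms has two ring bonds, and the step cuts the ring across. C5-C8 breaks and C6-O3 breaks. These two bonds share no atom. The other two ring bonds stay: C5-C6 rises to a double bond, and O3-C8 rises to a double bond. Both of those atom pairs are already bonded in the reactant, and no bond forms between atoms that start apart.

On the right stand two separate molecules. One is `C=[C:8]=[O:3]`, in which C8 is doubly bonded to both of its neighbours, the methylene carbon and O3. The other is `C[C:5](=[C:6]=O)c1ccccn1`, in which C6 is doubly bonded to C5 and to its oxygen, and C5 bears the methyl group and the pyridine ring.

Barriers from the reactant at its lowest located minimum, in electronic energy, in the gas phase, on geometries optimised at B3LYP-D3(BJ)/def2-SVP. Between B3LYP-D3(BJ)/def2-SVP and ωB97M-V/def2-TZVP this step's barrier moves by +2.0 kcal/mol: from 48.2 kcal/mol to 50.2 kcal/mol. The 55 steps of its class computed alike show +2.0 kcal/mol in the median for that change, eight of ten between +0.8 kcal/mol and +3.6 kcal/mol: this step lies inside that span. For a next step of this class computed alike: add the class's median to the barrier at B3LYP-D3(BJ)/def2-SVP and allow for 1.6 kcal/mol: in eight of ten or more of these steps the sum lay that near the barrier at ωB97M-V/def2-TZVP. On this step itself 48.2 kcal/mol with the median added gives 50.2 kcal/mol, 0.0 kcal/mol from the 50.2 kcal/mol at ωB97M-V/def2-TZVP: within that allowance; without the median added the miss is 2.0 kcal/mol; this step is one of the 55 steps counted.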